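The forecaster looked at `CC[C:7]#[N+:9][CH2-:2].c1coc([C:6]#[CH:8])n1>>CC[C:7]1=[N:9][CH2:2][C:6](c2ncco2)=[CH:8]1` and reasoned that the ylide carbon should carry a very high-lying filled orbital. The step drawn here, read from left to right, is a 1,3-dipolar cycloaddition of a nitrile ylide to an alkyne. Partner A is `[CH2-:2][N+:9]#[C:7]CC`, which bears C2, C7 and N9, and partner B is `[CH:8]#[C:6]c1ncco1`, which bears C6 and C8.

Start with what the drawing shows. In partner A, C2 is a methylene end joined to N9, and N9 is joined by a triple bond to C7, which carries the ethyl group. Partner A bears a formal negative charge on C2 and a formal positive charge on N9. In partner B, C6 and C8 are the two carbons of the triple bond. C6 carries the oxazole ring, and C8 is the open end with its one hydrogen. Two bonds form: C7-C8 and C2-C6. The drawn product holds a new five-membered ring with one nitrogen in it. In that ring C7 is double-bonded to N9, and C6 is double-bonded to C8.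

The forecaster reasoned that the oxazole ring should pull density out of the triple bond of partner B. It concluded that the orbital gap should be small and the barrier low. The forecaster expected the two new bonds to be unequal. It reasoned that the oxazole ring should hinder C2 on its way to C6, and that C2-C6 would lag. It expected C7 to be further on in reaching the open end at C8. The forecaster reasoned that a strongly exothermic step with a low barrier should have a transition state close to the separated molecules. It concluded that the transition state would be early.

Now to the calculation, and to the two new bonds. The optimised structure has C7-C8 measuring 2.33 Å at the transition state, and the forecast of 2.25 Å for C7-C8 proved 0.08 Å too short, which counts as a hit. For the other new bond, the same structure has C2-C6 measuring 2.71 Å. The forecast of 2.50 Å for C2-C6 proved 0.21 Å too short. For scale, the calculation has C7-C8 measuring 1.47 Å at the product end of the path and C2-C6 measuring 1.51 Å.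

Next comes the height of the climb. For the energies, the setting, unless another is named: electronic energy, ωB97X-D/def2-TZVP//B3LYP-D3(BJ)/def2-SVP, the gas phase, with a barrier measured from the separated molecules. Over the whole step the calculation has a reaction energy of -101.9 kcal/mol at ωB97X-D/def2-TZVP//B3LYP-D3(BJ)/def2-SVP in the gas phase, in electronic energy, between the separate, relaxed molecules of the two sides. The climb itself comes out as a barrier of 5.3 kcal/mol at ωB97X-D/def2-TZVP//B3LYP-D3(BJ)/def2-SVP in the gas phase, in electronic energy, above the separated molecules. The blind forecast of 9.0 kcal/mol for the barrier in electronic energy above the separated molecules at ωB97X-D/def2-TZVP//B3LYP-D3(BJ)/def2-SVP in the gas phase proved 3.7 kcal/mol too high.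

What goes into that climb? Getting the first molecule into shape takes 7.2 kcal/mol of electronic energy to distort partner A into its transition-state shape at B3LYP-D3(BJ)/def2-SVP in the gas phase. The second molecule takes 4.8 kcal/mol of electronic energy to distort partner B into its transition-state shape at B3LYP-D3(BJ)/def2-SVP in the gas phase. The third figure of this kind is an electronic interaction energy of -10.6 kcal/mol between the two distorted partners at the transition state at B3LYP-D3(BJ)/def2-SVP in the gas phase. On the orbitals of the separate molecules, the gap from the HOMO of partner B to the LUMO of partner A at B3LYP-D3(BJ)/def2-SVP, 6.7 eV, is larger than the gap from the HOMO of partner A to the LUMO of partner B at B3LYP-D3(BJ)/def2-SVP, 4.0 eV.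

One matter of terms comes now: by bond order is meant the Wiberg bond order in the IAO basis, by charge the IAO charge, at B3LYP-D3(BJ)/def2-SVP. At the transition state, partner A has given up 0.19 e of charge at the transition state, and partner B has taken up 0.19 e of charge at the transition state. One atom to watch is the ethyl-bearing carbon, with C7 with a charge of -0.06 e at the reactant end of the path and C7 with a charge of 0.06 e at the transition state.

How far have the bonds come? The saddle point shows a C7-C8 bond order of 0.24 and a C2-C6 bond order of 0.14. The bonds already present in the two partners stand at a C8-C6 bond order of 2.58 and a C2-N9 bond order of 1.51. Along the path the bonds change in one stage. C7-C8 has made 21% of its change in bond order at the transition state, and C2-C6 has made 13% of its change in bond order. On average the two forming bonds stand at 17% of their change in bond order, with a synchronicity of 0.76 at the transition state. The blind forecast that the transition state would be early holds: the transition state is early.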